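Notes to self on a cyano shift with ring closure. The forecaster could see the two drawn structures, the list of changing bonds, and the level and medium that were asked for. It could see nothing of the calculation: no energy, no geometry, no bond order.

The step is `[H]/N=[C:8](/[C:6]#N)[C:2](N)=[C:3]=N>>[H]/N=[C:3]1\[C:2](N)([C:6]#N)\[C:8]1=N\[H]`. Reading the reactant `[H]/N=[C:8](/[C:6]#N)[C:2](N)=[C:3]=N`: C8 is an imine carbon that carries the cyano carbon C6 and is bonded to C2. C2 carries the amino group and is doubly bonded to C3, and C3 is doubly bonded to a nitrogen as well. Reading the product `[H]/N=[C:3]1\[C:2](N)([C:6]#N)\[C:8]1=N\[H]`: C2, C3 and C8 make a three-membered ring, C2 carries both the amino and the cyano group, and C3 and C8 each have a double bond to a nitrogen outside the ring. Between the two pictures C2-C6 forms, C8-C3 forms and C8-C6 breaks. The reacting atoms C2, C6, C8 and C3 make a ring of four atoms at the saddle point.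

The forecast, in short. The forecaster reasoned that the amino group polarises the cumulated unit, so that C2 could capture C6 while C3 could accept C8. The forecaster thought that a cyano group migrates comparatively easily. It reasoned that three heavy atoms would have to reorganise at once while a small ring with two exocyclic double bonds is built, and it expected a high barrier from that. The forecaster judged that the product should lie well above the reactant through the small ring and the lost conjugation. The forecaster concluded that the transition state should therefore be late, with both new bonds substantially developed. Of the two new bonds, C8-C3 was expected to be slightly the longer one.

Now the geometry. The saddle point of the calculation shows lengths of 1.94 Å for C2-C6 and 1.57 Å for C8-C3 and 1.63 Å for C8-C6 at the transition state. On the two new bonds: C8-C3 at the transition state, 1.57 Å, is shorter than C2-C6, 1.94 Å.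

For the bond orders, a note on conventions: the bond orders are of Wiberg's kind, in the IAO basis and the charges are IAO charges, at B3LYP-D3(BJ)/def2-SVP on the data set's geometries. The calculation gives a C2-C6 bond order of 0.32 at the transition state, a C8-C3 bond order of 0.74 and a C8-C6 bond order of 0.65. On how much each has changed: C2-C6 has made 30% of its change in bond order, and C8-C3 has made 72% of its change in bond order. For the breaking bond, C8-C6 has made 38% of its change in bond order. Over all of them, the three forming and breaking bonds have made 47% of their change in bond order on average. For the fourth bond on the list the calculation gives a C2-C3 bond order of 1.01.

Energies next, and the convention for them: the level is B3LYP-D3/TZVP in the gas phase and the energies are given in electronic energy, unless something else is named; a barrier is counted from the reactant as the data set optimised it on its own. The energies are the RGD1 data set's own, at B3LYP-D3/TZVP; the set assigned the saddle point to this reaction with a trained classifier and reports no path followed from it at a DFT level; bond orders and charges are ours, at B3LYP-D3(BJ)/def2-SVP on the data set's geometries. The calculation gives a barrier of 86.8 kcal/mol in electronic energy at B3LYP-D3/TZVP in the gas phase (above the reactant as the data set optimised it on its own). For the two sides it gives a reaction energy of 27.7 kcal/mol in electronic energy at B3LYP-D3/TZVP in the gas phase (between the molecules of the two sides, each as the data set optimised it on its own). For the way back it gives a reverse barrier of 59.1 kcal/mol in electronic energy at B3LYP-D3/TZVP in the gas phase (above the product as the data set optimised it on its own).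

Verdicts, item by item. On the migrating cyano carbon's new bond: the blind forecast of 1.95 Å for C2-C6 at the transition state came out 0.01 Å too long, which counts as a hit. On the ring-closing bond: the forecast of 2.05 Å for C8-C3 came out 0.48 Å too long. On the position of the saddle point: the blind forecast that the transition state would be late does not hold: the transition state is central. On the barrier: the blind forecast of 38.0 kcal/mol for the barrier in electronic energy at B3LYP-D3/TZVP in the gas phase (above the reactant as the data set optimised it on its own) came out 48.8 kcal/mol too low.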